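`[H]/N=[CH:7]\C.C=[CH:2][NH2:6]`

Four bonds are at stake in this reaction: C7-H7, N6-C2, H7-C2 and C7-N6. The reaction as drawn is `[H]/N=[CH:7]\C.C=[CH:2][NH2:6]>>[H]/N=[C:7](\C)[NH2:6].C=[CH2:2]`. In this step a carbon-hydrogen bond forms, a carbon-nitrogen bond forms, a carbon-hydrogen bond breaks and a carbon-nitrogen bond breaks; the steps of its class, steps that start from two molecules, taken from a public data set and computed anew, all share this pattern of bonds between the same elements. In the steps of one class the same bonds change and the same ones share an atom; the members have at most 9 non-hydrogen atoms.

What are the two molecules? One, `[H]/N=[CH:7]\C`, is ethanimine. Its carbon C7 carries a methyl group and H7, and a double bond joins C7 to a nitrogen that bears one hydrogen. The other, `C=[CH:2][NH2:6]`, is ethenamine. Its carbon C2 carries one hydrogen and the amino group with N6, and a double bond joins C2 to a methylene end.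

Which bonds go, and which come in their place? At C7, C7-H7 breaks and C7-N6 forms. At C2, N6-C2 breaks and H7-C2 forms.

Which atoms react, and what do they make at the saddle point? The reacting atoms are C7 and H7 of ethanimine and C2 and N6 of ethenamine. At the saddle point they form a ring of four atoms, in which H7 and N6 each stand between C7 and C2.

What is new in the products? C7 now bears N6 as an amino group, and this molecule is ethanamidine, `[H]/N=[C:7](\C)[NH2:6]`. C2 now bears the former H7, and this molecule is ethene, `C=C`.

The two barriers told here count from the separated molecules; in this class two molecules meet at the saddle point; all at B3LYP-D3(BJ)/def2-SVP, geometries and harmonic frequencies too, as ideal gases at 298.15 K and 1 atm each. Three terms lead from the electronic barrier to the free energy of activation: zero-point energy, thermal enthalpy, and minus the temperature times the entropy, each as a change. The electronic barrier of this step, 71.1 kcal/mol, becomes 83.0 kcal/mol in free energy: the correction amounts to +11.9 kcal/mol. Taken alone the entropy term amounts to +13.6 kcal/mol; joining two freely moving molecules into one unit at the saddle point trades translation and rotation for vibration. 60 steps of the class are counted: their median correction is +11.3 kcal/mol, and four of five run from +8.1 kcal/mol to +12.3 kcal/mol; this step's correction lies inside that range. On a further step of the class add 11.3 kcal/mol to the electronic barrier and keep a margin of 3.2 kcal/mol: that held in at least four of five counted steps. Here: 82.4 kcal/mol by the sum, 83.0 kcal/mol by the calculation: 0.6 kcal/mol apart, inside the margin.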